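`Cl/[CH:6]=[CH:4]\[CH:2]=[CH2:1].FC[CH:5]=[O:7]`

Start with what is on the drawing. One molecule is a chain of four carbons with two double bonds, carrying chlorine on the end carbon C6 and a plain methylene at the other end, C1. The other molecule is a carbonyl: C5 is double-bonded to O7 and carries one hydrogen and a fluoromethyl group, which puts the fluorine one carbon away from C5.

Written out, the step is `Cl/[CH:6]=[CH:4]\[CH:2]=[CH2:1].FC[CH:5]=[O:7]>>FC[C@@H:5]1[CH2:1][CH:2]=[CH:4][C@H:6](Cl)[O:7]1`.

The step drawn here, read from left to right, is a hetero-Diels-Alder reaction of a diene with a heterodienophile.

Two bonds form, C1-C5 and C6-O7, and the product is a six-membered ring containing O7. C2-C4 rises to a double bond, while C1-C2, C4-C6 and C5-O7 each drop to a single bond. In the product, C6 carries both chlorine and O7. At the transition state the reacting atoms form a ring of six atoms, on the exo path.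

The forecaster reasoned that the chlorine on C6 would make the reactive shape of the diene costly to reach. It reasoned that C6 would be a mediocre electronic match for O7. The forecaster thought the fluoromethyl group would make C5 more electrophilic and help C1-C5 form. It concluded that a carbonyl partner facing such a diene would react with difficulty in the gas phase. For the overall energy, the forecaster reasoned that trading double bonds for two new single bonds should pay. The forecaster thought chlorine and oxygen on the same carbon would help the product. It expected the lost carbon-oxygen double bond to keep the gain smaller than in an all-carbon case.

What follows is electronic energy at ωB97M-V/def2-TZVP on geometries from B3LYP-D3(BJ)/def2-SVP in the gas phase, with each barrier counted from the separated molecules, wherever nothing else is named.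

The calculation gives the step a 29.5 kcal/mol barrier at ωB97M-V/def2-TZVP//B3LYP-D3(BJ)/def2-SVP in the gas phase, in electronic energy, above the separated molecules. On the height of this climb, the blind forecast of 27.0 kcal/mol for the barrier in electronic energy above the separated molecules at ωB97M-V/def2-TZVP//B3LYP-D3(BJ)/def2-SVP in the gas phase was 2.5 kcal/mol too low.

Now the same saddle point in other kinds of energy. Counting zero-point energy gives the step a 31.9 kcal/mol barrier at ωB97M-V/def2-TZVP//B3LYP-D3(BJ)/def2-SVP in the gas phase, in electronic energy with zero-point energy, above the separated molecules. Enthalpy gives a 30.7 kcal/mol barrier at ωB97M-V/def2-TZVP//B3LYP-D3(BJ)/def2-SVP in the gas phase, in enthalpy, above the separated molecules. Harmonic free energy gives a 45.7 kcal/mol barrier at ωB97M-V/def2-TZVP//B3LYP-D3(BJ)/def2-SVP in the gas phase, in free energy (harmonic, 1 atm), above the separated molecules.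

The treatment of low modes after Grimme gives each vibration an entropy between that of a harmonic oscillator and that of a free rotor, closer to the rotor the softer the vibration, while zero-point energy and enthalpy stay harmonic.

With that treatment the step has a 45.8 kcal/mol barrier at ωB97M-V/def2-TZVP//B3LYP-D3(BJ)/def2-SVP in the gas phase, in free energy (low modes after Grimme, 1 atm), above the separated molecules. Changing the standard state gives a 43.8 kcal/mol barrier at ωB97M-V/def2-TZVP//B3LYP-D3(BJ)/def2-SVP in the gas phase, in free energy (harmonic, 1 M), above the separated molecules for the harmonic treatment. The same change gives a 43.9 kcal/mol barrier at ωB97M-V/def2-TZVP//B3LYP-D3(BJ)/def2-SVP in the gas phase, in free energy (low modes after Grimme, 1 M), above the separated molecules for the low-mode treatment.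

Then comes the ring itself. The path ends with a -28.5 kcal/mol reaction energy at ωB97M-V/def2-TZVP//B3LYP-D3(BJ)/def2-SVP in the gas phase, in electronic energy, between the minima at the two ends of the path. The same path carries a -26.8 kcal/mol reaction energy at B3LYP-D3(BJ)/def2-SVP in the gas phase, in electronic energy, between the minima at the two ends of the path. The free molecules show a -30.4 kcal/mol reaction energy at ωB97M-V/def2-TZVP//B3LYP-D3(BJ)/def2-SVP in the gas phase, in electronic energy, between the separate, relaxed molecules of the two sides.

The blind forecast of -17.0 kcal/mol for the reaction energy in electronic energy between the separate, relaxed molecules of the two sides at ωB97M-V/def2-TZVP//B3LYP-D3(BJ)/def2-SVP in the gas phase was 13.4 kcal/mol too high.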